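Here is the step, and look straight at its bonds: `CC(=O)N(C)[CH2:2][CH2:7][N+:6](C)(C)[O-:1]>>CC(=O)N(C)[CH:2]=[CH2:7].C[N:6](C)[OH:1]`. H2-O1 forms. H2-C2 and C7-N6 break. C2-C7 rises to a double bond.

What do you see on the left? O1 carries the negative charge and is bonded to N6, which carries the positive charge and is bonded to C7. C2 is bonded to C7 and holds H2 and the amide nitrogen. So H2 has to pass from C2 to O1, and N6 parts from C7 with O1 still attached. One molecule goes in, and two come out.

The step drawn here, read from left to right, is a Cope elimination.

How high is the saddle point on this path? And which number do you quote when someone asks for its barrier? We need a convention before we can answer: barriers are counted from the reactant at its lowest located minimum; unless something else is named they are given in electronic energy, in the gas phase, at ωB97M-V/def2-TZVP//B3LYP-D3(BJ)/def2-SVP.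

On that footing, the calculation finds a barrier in electronic energy above the reactant at its lowest located minimum at ωB97M-V/def2-TZVP//B3LYP-D3(BJ)/def2-SVP in the gas phase that comes to 30.0 kcal/mol.

Now go from one kind of energy to the next, starting with the zero-point energy. For this step you get a barrier in electronic energy with zero-point energy above the reactant at its lowest located minimum at ωB97M-V/def2-TZVP//B3LYP-D3(BJ)/def2-SVP in the gas phase that comes to 25.1 kcal/mol.

What comes next? The enthalpy of activation is the enthalpy of the transition state minus that of the reactant, which brings in the thermal energy of the molecule on top of its zero-point energy. Here you have a barrier in enthalpy above the reactant at its lowest located minimum at ωB97M-V/def2-TZVP//B3LYP-D3(BJ)/def2-SVP in the gas phase that comes to 25.4 kcal/mol.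

Then comes free energy, in the plain harmonic treatment. You can now quote a barrier in free energy (harmonic, 1 atm) above the reactant at its lowest located minimum at ωB97M-V/def2-TZVP//B3LYP-D3(BJ)/def2-SVP in the gas phase that comes to 24.2 kcal/mol.

And if the low modes get their own treatment? The saddle point then stands at a barrier in free energy (low modes after Grimme, 1 atm) above the reactant at its lowest located minimum at ωB97M-V/def2-TZVP//B3LYP-D3(BJ)/def2-SVP in the gas phase that comes to 24.7 kcal/mol.

The last thing to change is the standard state. For the harmonic treatment, the calculation reports a barrier in free energy (harmonic, 1 M) above the reactant at its lowest located minimum at ωB97M-V/def2-TZVP//B3LYP-D3(BJ)/def2-SVP in the gas phase that comes to 24.2 kcal/mol. With the low modes treated separately, you read a barrier in free energy (low modes after Grimme, 1 M) above the reactant at its lowest located minimum at ωB97M-V/def2-TZVP//B3LYP-D3(BJ)/def2-SVP in the gas phase that comes to 24.7 kcal/mol.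

Where does the step lead? Its two ends are separated by a reaction energy in electronic energy between the minima at the two ends of the path at ωB97M-V/def2-TZVP//B3LYP-D3(BJ)/def2-SVP in the gas phase that comes to -3.2 kcal/mol. Beside that figure stands a reaction energy in electronic energy between the minima at the two ends of the path at B3LYP-D3(BJ)/def2-SVP in the gas phase that comes to -6.3 kcal/mol.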